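Bonds to make and break in `C[C:2]#[N+:4][S-:7].CC[C:6](C1CC1)=[O:9]>>CC[C@@:6]1(C2CC2)[S:7][N:4]=[C:2](C)[O:9]1`: C2-O9 and S7-C6 are the two that form, and nothing is cut outright.

The step drawn here, read from left to right, is a 1,3-dipolar cycloaddition of a nitrile sulfide to a carbonyl group.

Left side, the nitrile sulfide first: a chain of methyl carbon, C2, N4 and S7, with C2-N4 drawn as a triple bond, a formal plus on N4 and a formal minus on S7. Its partner is a ketone: C6 carries an ethyl group and a cyclopropyl group and is double-bonded to O9. Note which end meets which: the sulfur end of the chain bonds to the carbonyl carbon, and the carbonyl oxygen bonds to the nitrile carbon. On the right side, C2-N4 drops to a double bond and O9-C6 drops to a single bond. The product is one neutral molecule with a five-membered ring of two carbons, one nitrogen, one oxygen and one sulfur. The nitrile sulfide gives C2, N4 and S7 to that ring, and the ketone gives C6 and O9. C2 keeps its methyl group as a ring substituent. C6 now has four different neighbours: the ethyl group, the cyclopropyl group, S7 and O9. The product is drawn with one configuration at C6.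

Reaction energies are differences between the separate, relaxed molecules of the two sides; one set of geometries, optimised at B3LYP-D3(BJ)/def2-SVP, serves both levels; electronic energies in the gas phase are used throughout. For this step the calculation gives a reaction energy of -29.2 kcal/mol at B3LYP-D3(BJ)/def2-SVP and of -35.9 kcal/mol at ωB97M-V/def2-TZVP, a shift of -6.7 kcal/mol. Among the 63 steps counted for this class, the median shift is -8.3 kcal/mol, with eight of ten between -10.0 kcal/mol and -6.9 kcal/mol; among those counted, this step lies over that span. With a further step of this class in hand, its reaction energy at B3LYP-D3(BJ)/def2-SVP less 8.3 kcal/mol stands for the one at ωB97M-V/def2-TZVP, allowing 1.7 kcal/mol, that span's farthest reach from its median; the margin is on the shift between the two levels alone, not on how accurate either level is. Applied to this step, the rule turns -29.2 kcal/mol into -37.5 kcal/mol (less 8.3 kcal/mol), where ωB97M-V/def2-TZVP gives -35.9 kcal/mol, a gap of 1.6 kcal/mol, inside the margin; a step beyond the span's end nearer the median can still lie inside the margin, which is the span's longer side.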